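Bonds to make and break in `FC(F)(F)O[CH2:7][C:6]([CH:3]=[N+:4]=[N-:5])=[O:8]>>[N:5]#[N:4].FC(F)(F)O[CH2:7][CH:3]=[C:6]=[O:8]`: C7-C3 forms, C7-C6 breaks, C3-N4 breaks. As drawn, from left to right, this step is a Wolff rearrangement.

Note to self on the reactant, `[N-:5]=[N+:4]=[CH:3][C:6](=[O:8])[CH2:7]OC(F)(F)F`: it is a diazo ketone. C3 carries one hydrogen and the two-nitrogen unit, with a formal plus charge on N4 and a formal minus charge on N5, and C3 is joined to the carbonyl carbon C6, whose double-bonded oxygen is O8. C6 also holds the methylene carbon C7, and C7 bears the trifluoromethoxy group through its oxygen. In the step, C7 passes from C6 to C3, taking its two hydrogens and the trifluoromethoxy group along. N4 and N5 leave as `[N:5]#[N:4]`, neutral dinitrogen, with N4-N5 drawn as a triple bond there. C6-C3 rises to a double bond. The other product, `[O:8]=[C:6]=[CH:3][CH2:7]OC(F)(F)F`, is a ketene: C6 has two neighbours, C3 and O8, with a double bond to each.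

The level is B3LYP-D3(BJ)/def2-SVP throughout, and the kind of energy is electronic; a solvent model enters by single points alone, on the geometries optimised in the gas phase; the zero of every barrier is the reactant at its lowest located minimum. The barrier of this step is 48.1 kcal/mol in a conductor-like polarizable continuum model of acetonitrile, 48.7 kcal/mol in the SMD (solvation model based on density) continuum model of acetonitrile, and the shift is +0.6 kcal/mol. Looking at all 110 counted steps of this class, the shifts centre on a median of +0.6 kcal/mol, with eight of ten inside +0.3 kcal/mol to +0.8 kcal/mol; this step belongs to those counted and lies within that span. When a further step of the class is taken up, add 0.6 kcal/mol to the value in the conductor-like model of acetonitrile, and the result estimates that step's barrier in the SMD model of acetonitrile, the margin being 0.3 kcal/mol, the farthest that the span runs from its median; what the margin covers is the shift's spread among the counted steps, not a model's error. Put to this step, the rule gives 48.1 kcal/mol plus 0.6 kcal/mol, or 48.7 kcal/mol: to the tenth the barrier computed in the SMD model of acetonitrile; with nothing added the gap would be 0.6 kcal/mol. On the same geometries the more reliable ωB97M-V/def2-TZVP puts this step's gas-phase barrier 8.5 kcal/mol lower than B3LYP-D3(BJ)/def2-SVP does.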